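`C[C@@H:7]1[CH:2]=[CH:3][CH2:5][S@@:1](=O)[O:8]1`

A methyl group sits on C7, the ring carbon that also carries O8. C7 is joined to C2, and C2 and C3 share the ring double bond. C5 is a methylene carbon that links C3 to S1, and S1 bears a second oxygen besides O8. The ring has six members. The step as drawn is `C[C@@H:7]1[CH:2]=[CH:3][CH2:5][S@@:1](=O)[O:8]1>>C/[CH:7]=[CH:2]/[CH:3]=[CH2:5].O=[S:1]=[O:8]`. As drawn, from left to right, this step is a retro-hetero-Diels-Alder loss of sulfur dioxide from a sultine to a diene. Two bonds must break, C5-S1 and C7-O8. C5-C3 and C2-C7 rise to double bonds, O8-S1 gains double-bond character, and C3-C2 drops to a single bond.

The forecaster reasoned that six electrons would move in a cyclic array in one concerted step. The forecaster judged both breaking bonds to be fairly weak, and it expected the barrier to reflect that. It reasoned that a stable sulfur dioxide fragment would form behind the carbon-sulfur bond. The forecaster expected the loss of the ring to cost electronic energy, since the ring should be more bound than the diene plus sulfur dioxide. It thought that the gain in conjugation and the strong sulfur-oxygen double bonds would offset much of that cost.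

How high is the saddle point? Unless something else is named, an energy here is an electronic energy at ωB97M-V/def2-TZVP on geometries from B3LYP-D3(BJ)/def2-SVP in the gas phase, and a barrier is counted from the reactant at its lowest located minimum. The transition state is exo, and its reacting atoms form a ring of six atoms. The calculation finds a 24.5 kcal/mol barrier in electronic energy above the reactant at its lowest located minimum at ωB97M-V/def2-TZVP//B3LYP-D3(BJ)/def2-SVP in the gas phase. The blind forecast of 23.0 kcal/mol for the barrier in electronic energy above the reactant at its lowest located minimum at ωB97M-V/def2-TZVP//B3LYP-D3(BJ)/def2-SVP in the gas phase was 1.5 kcal/mol too low, which counts as a hit.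

The same saddle point can be quoted in several kinds of energy. Next in line stands a 22.7 kcal/mol barrier in electronic energy with zero-point energy above the reactant at its lowest located minimum at ωB97M-V/def2-TZVP//B3LYP-D3(BJ)/def2-SVP in the gas phase. Enthalpy follows with a 23.0 kcal/mol barrier in enthalpy above the reactant at its lowest located minimum at ωB97M-V/def2-TZVP//B3LYP-D3(BJ)/def2-SVP in the gas phase. The harmonic treatment then comes to a 22.3 kcal/mol barrier in free energy (harmonic, 1 atm) above the reactant at its lowest located minimum at ωB97M-V/def2-TZVP//B3LYP-D3(BJ)/def2-SVP in the gas phase. The treatment of the low modes turns this into a 22.2 kcal/mol barrier in free energy (low modes after Grimme, 1 atm) above the reactant at its lowest located minimum at ωB97M-V/def2-TZVP//B3LYP-D3(BJ)/def2-SVP in the gas phase. The standard state of a free energy names the reference pressure or concentration at which each species is counted. On the concentration scale the two free energies come out as a 22.3 kcal/mol barrier in free energy (harmonic, 1 M) above the reactant at its lowest located minimum at ωB97M-V/def2-TZVP//B3LYP-D3(BJ)/def2-SVP in the gas phase and a 22.2 kcal/mol barrier in free energy (low modes after Grimme, 1 M) above the reactant at its lowest located minimum at ωB97M-V/def2-TZVP//B3LYP-D3(BJ)/def2-SVP in the gas phase.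

From where is the climb counted? The end of the path offers a starting point of its own, with a 24.5 kcal/mol barrier in electronic energy above the minimum at the reactant end of the path at ωB97M-V/def2-TZVP//B3LYP-D3(BJ)/def2-SVP in the gas phase.

Where does the step lead? The path ends with a reaction energy of 8.3 kcal/mol in electronic energy between the minima at the two ends of the path at ωB97M-V/def2-TZVP//B3LYP-D3(BJ)/def2-SVP in the gas phase. The same path shows a reaction energy of 9.0 kcal/mol in electronic energy between the minima at the two ends of the path at B3LYP-D3(BJ)/def2-SVP in the gas phase. The separated products show a reaction energy of 9.9 kcal/mol in electronic energy between the separate, relaxed molecules of the two sides at ωB97M-V/def2-TZVP//B3LYP-D3(BJ)/def2-SVP in the gas phase. The blind forecast of 9.0 kcal/mol for the reaction energy in electronic energy between the separate, relaxed molecules of the two sides at ωB97M-V/def2-TZVP//B3LYP-D3(BJ)/def2-SVP in the gas phase was 0.9 kcal/mol too low, which counts as a hit.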